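The forecaster's first look went to the structures: `C[S@@:8](=[O:4])[C:5](C)(CCC=O)[CH3:7]>>C[S:8][OH:4].C[C:5](CCC=O)=[CH2:7]`. As drawn, from left to right, this step is a sulfoxide syn elimination. The forecaster thought first of an internal hydrogen transfer through a cyclic transition state, with no ions formed.

What does the drawing give for certain? H7-O4 forms, H7-C7 breaks and C5-S8 breaks, while C7-C5 rises to a double bond and S8-O4 drops to a single bond. C5 carries S8, C7, a further methyl group and a chain ending in an aldehyde group.

What would fix the height of the barrier? The forecaster reasoned that the cost would lie mainly in bending the sulfinyl oxygen back toward the hydrogen and in the partial loss of the carbon-sulfur bond. It expected a weak carbon-sulfur bond at the fully substituted C5. It also expected the two alkyl groups there to support the positive character developing on C5. The forecaster argued that the unactivated methyl group and the terminal alkene would bring no extra help on the hydrogen side. The forecaster concluded that the tertiary centre should lower the barrier slightly.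

And where would the hydrogen stand at the top? The forecaster reasoned that a carbon and an oxygen of different basicity would leave the hydrogen roughly midway between them. H7-C7 should be clearly stretched there. H7-O4 should still be noticeably longer than in the product. The forecaster reasoned that the two sides would lie close in energy and that the transition state should be central.

Now to the optimised structures, and to the bond the hydrogen leaves. The path starts with H7-C7 measuring 1.10 Å at the reactant end of the path. The saddle point has H7-C7 measuring 1.32 Å at the transition state: the forecast of 1.38 Å for H7-C7 proved 0.06 Å too long, which counts as a hit.

What about the bond the hydrogen enters? The path ends with H7-O4 measuring 0.98 Å at the product end of the path. At the saddle point the calculation has H7-O4 measuring 1.30 Å at the transition state, and the forecast of 1.25 Å for H7-O4 proved 0.05 Å too short, which counts as a hit.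

Then the carbon-sulfur bond, the one heavy-atom bond that is drawn as breaking. The path opens with C5-S8 measuring 1.91 Å at the reactant end of the path and reaches C5-S8 measuring 2.51 Å at the transition state.

Lengths alone leave open how much bonding remains, and for that a definition is needed: the charges are IAO charges and the bond orders are of Wiberg's kind, in the IAO basis, at B3LYP-D3(BJ)/def2-SVP. The saddle point carries a bond order of 0.39 for H7-O4 at the transition state and a bond order of 0.50 for H7-C7. Next to these stands a bond order of 0.35 for C5-S8, and the bond order of H7-C7 at the transition state, 0.50, is larger than that of C5-S8, 0.35. Between the two carbons the calculation has a bond order of 1.34 for C7-C5 at the transition state.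

Where does the charge go? S8 opens with a charge of 1.00 e on S8 at the reactant end of the path and the saddle point has a charge of 0.59 e on S8 at the transition state. O4 opens with a charge of -0.88 e on O4 at the reactant end of the path and arrives at a charge of -0.70 e on O4 at the transition state.

How does the path get there, and how far has each bond come? The path runs in one stage, and along the path H7-C7 and H7-O4 change together. H7-O4 stands at 47% of its change in bond order at the transition state, H7-C7 stands at 49% of its change in bond order and C5-S8 stands at 56% of its change in bond order. At the transition state, H7-C7 and H7-O4 are about equally far along. The three forming and breaking bonds have made 51% of their change in bond order on average at the transition state, and the calculation adds a synchronicity of 0.95 at the transition state. The blind forecast that the transition state would be central holds: the saddle point is central.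

What remains is the energy, and its terms have to be fixed: energies are given in electronic energy at ωB97M-V/def2-TZVP//B3LYP-D3(BJ)/def2-SVP in the gas phase and a barrier is counted from the reactant at its lowest located minimum, unless something else is named. The balance of the whole step comes out as an 18.5 kcal/mol reaction energy in electronic energy between the separate, relaxed molecules of the two sides at ωB97M-V/def2-TZVP//B3LYP-D3(BJ)/def2-SVP in the gas phase. At this level, and between separate molecules, the step is further uphill than the forecaster's guess that the two sides would lie close in energy. And how high is the climb to the saddle point? The barrier in electronic energy above the reactant at its lowest located minimum in the gas phase, always with the saddle point and the minima on both sides as optimised at B3LYP-D3(BJ)/def2-SVP, comes to 25.4 kcal/mol at B3LYP-D3(BJ)/def2-SVP, 32.9 kcal/mol at M06-2X/6-31G(d), 28.1 kcal/mol at PBE0-D3(BJ)/def2-SVP, 30.6 kcal/mol at ωB97X-D/def2-SVP and 35.9 kcal/mol at ωB97M-V/def2-TZVP. The blind forecast of 27.0 kcal/mol for the barrier in electronic energy above the reactant at its lowest located minimum at ωB97M-V/def2-TZVP//B3LYP-D3(BJ)/def2-SVP in the gas phase proved 8.9 kcal/mol too low.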